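`CC(=O)[C@H]1[N:3]([CH3:9])[CH2:8]1`

A methyl group on the ring nitrogen N3 and a ring methylene, C8, right beside that nitrogen carry the hydrogens H9 and H8 in the step `CC(=O)[C@H]1[N:3]([CH3:9])[CH2:8]1>>CC(=O)[C@H]1[N+:3]([CH2-:9])=[CH:8]1.[H][H]`. The steps of one class all share one pattern of changing bonds between the same elements; in this step a hydrogen-hydrogen bond forms, two carbon-hydrogen bonds break and a carbon-nitrogen single bond becomes a double bond; the members are steps that start from one molecule, taken from two public data sets and computed anew. Membership goes by the changing bonds and by which of them share an atom, not by what else the molecule bears; the largest member has 7 non-hydrogen atoms.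

What is the starting molecule? Its structure, `CC(=O)[C@@H]1[CH2:8][N:3]1[CH3:9]`, is a three-membered ring of one nitrogen and two carbons. C8 is bonded to N3 and to the third ring atom, a carbon that bears an acetyl group and one hydrogen. N3 has no hydrogen: its three bonds run to C8, to the carbon with the acetyl group and to the methyl carbon C9. H9 is one of the three hydrogens on C9, and H8 is one of the two on C8.

Which bonds change? C9-H9 breaks and C8-H8 breaks, and H9-H8 forms. H9 and H8 leave as one molecule, `[H][H]`.

What is new in the other product, `[CH2-:9][N+:3]1=[CH:8][C@H]1C(C)=O`? The three-membered ring is now drawn with a carbon-nitrogen double bond inside it, running from the ring nitrogen to the carbon that has lost H8. N3 bears a formal positive charge. C9 is a methylene end with a formal negative charge, and C8 bears one hydrogen.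

Barriers from the minimum at the reactant end of the path, in electronic energy, in the gas phase, on geometries optimised at B3LYP-D3(BJ)/def2-SVP. The barrier of this step: 83.2 kcal/mol at B3LYP-D3(BJ)/def2-SVP; 91.3 kcal/mol at ωB97M-V/def2-TZVP; the move, +8.1 kcal/mol. In its class, 49 steps computed alike, the same change comes to +8.4 kcal/mol in the median and to between +6.3 kcal/mol and +10.4 kcal/mol in eight of ten: this step lies inside that span. Take the barrier at B3LYP-D3(BJ)/def2-SVP of a next step computed alike and add the median of its class; the barrier at ωB97M-V/def2-TZVP should lie within 2.1 kcal/mol of that: of the steps counted, eight of ten or more bear that out. This step's own barriers, 83.2 kcal/mol at B3LYP-D3(BJ)/def2-SVP and 91.3 kcal/mol at ωB97M-V/def2-TZVP, differ by 8.1 kcal/mol; adding the median gives 91.6 kcal/mol and leaves 0.3 kcal/mol: within the allowance. The 49 steps counted include this step.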